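Student: For this step, what is the barrier, and where do the moving hydrogens stand at the transition state?

Tutor: Let us begin with what the forecaster could see, and what it could not. It had the drawn structures and the list of bonds that change. It had no energy and no length. Here is the step as drawn: `CC(C)O[C@@]1([C@]([NH2+:10]CCC)([O-:5])OCC(F)(F)F)O[C@H]([C@@H](C=C1)NC(=O)C)[C@@H]([C@H](O)CO)O.[nH:2]1[c:4](cccc1)=[O:9]>>[C@@]1([C@@]([OH:5])([NH:10]CCC)OCC(F)(F)F)(OC(C)C)O[C@H]([C@@H](C=C1)NC(=O)C)[C@@H]([C@H](O)CO)O.[n:2]1cccc[c:4]1[OH:9]`. The drawing shows a proton relay through 2-pyridone that turns a zwitterionic tetrahedral adduct into the neutral one.

Read the left side with me. The substrate, `FC(F)(F)CO[C@]([C@@]1(OC(C)C)C=C[C@H]([C@H]([C@@H]([C@@H](CO)O)O)O1)NC(=O)C)([O-:5])[NH2+:10]CCC`, bears a positive charge on N10 and a negative charge on O5. The carbon that holds them both also carries the trifluoroethoxy group and the ring. The pyridone, `[c:4]1([nH:2]cccc1)=[O:9]`, holds H2 on N2 and has O9 as its carbonyl oxygen. Two bonds form, O5-H2 and H10-O9. Two bonds break, N10-H10 and N2-H2.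

Now the forecast, with only those drawings to go on. The forecaster reasoned that a bare alkoxide next to an ammonium centre should be very high in energy. It reasoned that nothing should stabilise charges held apart like these. The forecaster expected neutralising them to release far more energy than the tautomerisation of the pyridone would cost. It assumed that the partners would be tightly bound on the reactant side and that little reorganisation should be needed. The forecaster inferred a value for the barrier from these thoughts.

The forecaster judged the alkoxide to be a much stronger base than the pyridone anion. It expected H2 to move readily. The forecaster pictured H2 roughly shared between N2 and O5 at the saddle point. It expected H2 to stand slightly nearer O5, since an oxygen-hydrogen bond should be shorter by nature. The forecaster inferred values for N2-H2 and O5-H2 from that picture.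

Now for the calculation. Both energies and geometries were taken from a neural network potential named OrbMol v2. Gas-phase free energy (low modes treated after Grimme, 1 atm and 298 K) is meant, counted from the path's first minimum, if nothing else is said; in that minimum the molecules form a single complex.

The step comes with a barrier of 2.7 kcal/mol. The blind guess of 3.0 kcal/mol for the barrier lies 0.3 kcal/mol over the calculated value. Across the step the calculation records a -1.5 kcal/mol reaction energy, between the minima at either end, the products lying together as one complex. At this level, and between these minima, the step releases less energy than the forecaster expected. A single starting conformer underlies the barrier.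

Take H10 next. It sits on N10 in the reactant and on O9 in the product. The calculation shows N10-H10 at 1.05 Å at the reactant end of the path and an N10-H10 distance of 1.20 Å at the saddle point. On the O9 side stand an H10-O9 distance of 1.30 Å at the saddle and an H10-O9 distance of 1.00 Å at the end of the path.

The Wiberg bond orders are those of GFN2-xTB. For H10 we have N10-H10 with a bond order of 0.52 in the transition state and H10-O9 with a bond order of 0.35. Within the pyridone the carbon-oxygen bond shows O9-C4 with a bond order of 1.35. Around H2 we have N2-H2 with a bond order of 0.42 and O5-H2 with a bond order of 0.44.

Now the distances around H2. On the nitrogen side the computation gives N2-H2 measuring 1.05 Å at the start of the path and an N2-H2 distance of 1.29 Å at the saddle. The guess of 1.27 Å for N2-H2 is 0.02 Å shorter than the calculated value. Set beside the other nitrogen, N2-H2 at the transition state, 1.29 Å, is longer than N10-H10, 1.20 Å. On the oxygen side come an O5-H2 distance of 1.00 Å at the product end and an O5-H2 distance of 1.20 Å in the transition state. The guess of 1.22 Å for O5-H2 is 0.02 Å longer than the calculated value. The potential mimics ωB97M-V with def2-TZVPD. The energy of the saddle point was lowered by three tenths of a kcal/mol, to match DFT on like steps.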